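`C[C:1](N)([OH:3])[CH2:8][C:4](O)=[O:7]`

Six atoms make up the ring in which everything happens at the saddle point: H3, O3, C1, C8, C4 and O7. Start from the reactant, `C[C:1](N)([OH:3])[CH2:8][C:4](O)=[O:7]`. C1 carries a methyl group, an amino group, the hydroxyl group O3-H3 and the methylene C8. C8 leads on to the acid carbon C4, and C4 holds the carbonyl oxygen O7. Going round from H3 through O3, C1, C8 and C4 brings us to O7, and O7 is the atom that takes up H3.

The bookkeeping is simple. O3-H3 breaks and O7-H3 forms, so the hydrogen changes oxygens. C1-C8 breaks, and the molecule comes apart into two. C1-O3 rises to a double bond, which leaves the amide `CC(N)=O`. C8-C4 rises to a double bond while C4-O7 drops to a single bond, which leaves `C=C(O)O`, a carbon-carbon double bond with two hydroxyl groups on one end.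

A synthetic chemist reading this wants one figure: how high is the climb to that six-membered saddle point? A second question sits right beside it: how much does the answer depend on the level used to get it? The structures of the saddle point and of the minima on either side come from one optimisation only, and the other levels simply re-evaluate the energy on them. As a convention for what comes next, the level is B3LYP-D3(BJ)/def2-SVP in the gas phase and the energies are given in electronic energy, unless something else is named; a barrier is counted from the minimum at the reactant end of the path.

For the climb, the calculation gives a barrier in electronic energy above the minimum at the reactant end of the path at B3LYP-D3(BJ)/def2-SVP in the gas phase that comes to 25.8 kcal/mol. The fragments end up at a reaction energy in electronic energy between the minima at the two ends of the path at B3LYP-D3(BJ)/def2-SVP in the gas phase that comes to 6.2 kcal/mol.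

What happens when the dispersion term is left off? The calculation then gives a barrier in electronic energy above the minimum at the reactant end of the path at B3LYP/def2-SVP//B3LYP-D3(BJ)/def2-SVP in the gas phase that comes to 26.6 kcal/mol, and set against B3LYP-D3(BJ)/def2-SVP, B3LYP/def2-SVP//B3LYP-D3(BJ)/def2-SVP moves the barrier, counted from the minimum at the reactant end of the path, by 0.9 kcal/mol, which counts as about the same, both in electronic energy in the gas phase.

Next come the two levels with the triple-zeta basis. One of them gives a barrier in electronic energy above the minimum at the reactant end of the path at M06-2X/def2-TZVP//B3LYP-D3(BJ)/def2-SVP in the gas phase that comes to 30.8 kcal/mol. Set against B3LYP-D3(BJ)/def2-SVP, M06-2X/def2-TZVP//B3LYP-D3(BJ)/def2-SVP raises the barrier, counted from the minimum at the reactant end of the path, by 5.1 kcal/mol, both in electronic energy in the gas phase. Its value for the overall change is a reaction energy in electronic energy between the minima at the two ends of the path at M06-2X/def2-TZVP//B3LYP-D3(BJ)/def2-SVP in the gas phase that comes to 10.2 kcal/mol.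

The other gives a barrier in electronic energy above the minimum at the reactant end of the path at ωB97M-V/def2-TZVP//B3LYP-D3(BJ)/def2-SVP in the gas phase that comes to 32.6 kcal/mol, along with a reaction energy in electronic energy between the minima at the two ends of the path at ωB97M-V/def2-TZVP//B3LYP-D3(BJ)/def2-SVP in the gas phase that comes to 10.8 kcal/mol. Set against B3LYP-D3(BJ)/def2-SVP, ωB97M-V/def2-TZVP//B3LYP-D3(BJ)/def2-SVP raises the barrier, counted from the minimum at the reactant end of the path, by 6.9 kcal/mol, both in electronic energy in the gas phase.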